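In `Cl[c:5]1o[cH:4][cH:8][cH:7]1` a chlorine atom sits on C5, next to the ring oxygen, while C4 on the other side of that oxygen carries only hydrogen. C7 and C8 complete the carbon chain of this five-membered ring. In `O=C(C(F)(F)F)[CH:3]=[CH2:9]` the terminal methylene carbon is C9, and its neighbour C3 bears a carbonyl group to which a trifluoromethyl group is attached. The product `O=C(C(F)(F)F)[C@@H:3]1[C@@H:4]2O[C@@:5](Cl)([CH:7]=[CH:8]2)[CH2:9]1` tells which atoms meet. C5-C9 forms and C4-C3 forms, so the chlorinated carbon is joined to the methylene end and the unsubstituted carbon to the acyl-bearing one. Within the chain, C5-C7 drops to a single bond, C8-C4 drops to a single bond, and C7-C8 rises to a double bond. C9-C3 drops to a single bond as well. At the saddle point the reacting atoms form a ring of six atoms, and the arrangement is exo with the enone s-cis. The saddle point and the minima on both sides were optimised at B3LYP-D3(BJ)/def2-SVP in the gas phase; each of the other levels is a single point on those structures. How high is the barrier at the geometry's own level? What does each of the other levels make of it, and of the reaction energy? By how much does each differ from the geometry's own level? A convention comes before the energies: unless something else is named, an energy here is an electronic energy at B3LYP-D3(BJ)/def2-SVP in the gas phase, and a barrier is counted from the separated molecules. For the approach of the two molecules the calculation yields a 10.2 kcal/mol barrier in electronic energy above the separated molecules at B3LYP-D3(BJ)/def2-SVP in the gas phase. With the dispersion-free counterpart in the same basis set the result is a 19.1 kcal/mol barrier in electronic energy above the separated molecules at B3LYP/def2-SVP//B3LYP-D3(BJ)/def2-SVP in the gas phase. The next single point affords an 18.4 kcal/mol barrier in electronic energy above the separated molecules at B3LYP/6-31G(d)//B3LYP-D3(BJ)/def2-SVP in the gas phase. Then comes an 11.8 kcal/mol barrier in electronic energy above the separated molecules at M06-2X/6-31G(d)//B3LYP-D3(BJ)/def2-SVP in the gas phase, and beside it a 15.5 kcal/mol barrier in electronic energy above the separated molecules at M06-2X/def2-TZVP//B3LYP-D3(BJ)/def2-SVP in the gas phase. The remaining level returns a 13.9 kcal/mol barrier in electronic energy above the separated molecules at ωB97X-D/def2-SVP//B3LYP-D3(BJ)/def2-SVP in the gas phase.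

The reaction energies are taken in the same order. The geometry's own level has a reaction energy of -12.5 kcal/mol in electronic energy between the separate, relaxed molecules of the two sides at B3LYP-D3(BJ)/def2-SVP in the gas phase. The two related single points yield a reaction energy of -4.3 kcal/mol in electronic energy between the separate, relaxed molecules of the two sides at B3LYP/def2-SVP//B3LYP-D3(BJ)/def2-SVP in the gas phase and a reaction energy of -6.5 kcal/mol in electronic energy between the separate, relaxed molecules of the two sides at B3LYP/6-31G(d)//B3LYP-D3(BJ)/def2-SVP in the gas phase. The following pair furnishes a reaction energy of -19.0 kcal/mol in electronic energy between the separate, relaxed molecules of the two sides at M06-2X/6-31G(d)//B3LYP-D3(BJ)/def2-SVP in the gas phase and a reaction energy of -12.8 kcal/mol in electronic energy between the separate, relaxed molecules of the two sides at M06-2X/def2-TZVP//B3LYP-D3(BJ)/def2-SVP in the gas phase. The series closes with a reaction energy of -17.9 kcal/mol in electronic energy between the separate, relaxed molecules of the two sides at ωB97X-D/def2-SVP//B3LYP-D3(BJ)/def2-SVP in the gas phase.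

Now the shifts of the barrier. Set against B3LYP-D3(BJ)/def2-SVP, B3LYP/def2-SVP//B3LYP-D3(BJ)/def2-SVP raises the barrier, counted from the separated molecules, by 8.8 kcal/mol, both in electronic energy in the gas phase. Set against B3LYP-D3(BJ)/def2-SVP, B3LYP/6-31G(d)//B3LYP-D3(BJ)/def2-SVP raises the barrier, counted from the separated molecules, by 8.1 kcal/mol, both in electronic energy in the gas phase. Set against B3LYP-D3(BJ)/def2-SVP, M06-2X/6-31G(d)//B3LYP-D3(BJ)/def2-SVP raises the barrier, counted from the separated molecules, by 1.5 kcal/mol, both in electronic energy in the gas phase. Set against B3LYP-D3(BJ)/def2-SVP, M06-2X/def2-TZVP//B3LYP-D3(BJ)/def2-SVP raises the barrier, counted from the separated molecules, by 5.3 kcal/mol, both in electronic energy in the gas phase. Set against B3LYP-D3(BJ)/def2-SVP, ωB97X-D/def2-SVP//B3LYP-D3(BJ)/def2-SVP raises the barrier, counted from the separated molecules, by 3.7 kcal/mol, both in electronic energy in the gas phase.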